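`C[C:8]([CH3:9])=[CH:6]/[C:4](C)=[N:7]/c1cccnc1>>C[C:8](=[CH2:9])/[CH:6]=[C:4](/C)[NH:7]c1cccnc1`

`CCC/[N:7]=[C:4](\C)[CH:6]=[C:8](C)[CH3:9]>>CCC[NH:7]/[C:4](C)=[CH:6]\[C:8](C)=[CH2:9]`

As drawn, from left to right, either reaction is a [1,5] sigmatropic shift of hydrogen from a methyl group, cis to the imine carbon and facing the lone pair of nitrogen, to the nitrogen of a 1-azadiene, giving a dienamine.

Same in both: the skeleton and the hydrogen shift. Each reactant is an open-chain imine, with N7 double-bonded to C4. C4 carries a methyl group and is joined to C6, and C6 is double-bonded to C8. C8 carries two methyl groups; C9 is the one that holds H9, and the other stays a methyl group. H9-N7 forms and H9-C9 breaks. Along the backbone, C9-C8 rises to a double bond, C8-C6 drops to a single bond, C6-C4 rises to a double bond and C4-N7 drops to a single bond. The one change between the reactions is the group on N7, which puts it directly on a reacting atom, the atom that takes up H9. In the 3-pyridyl member that group is a pyridine ring, bonded to N7 through a ring carbon with one carbon between it and the ring nitrogen. In the propyl member it is an unbranched chain of three carbons, bonded to N7 through its end carbon. The products keep those groups: each is a dienamine with the former H9 on N7 and the diene running C4, C6, C8, C9; the 3-pyridyl member ends with the ring on N7, the propyl member with the chain.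

Both kinds of energy are computed on one set of geometries, optimised at B3LYP-D3(BJ)/def2-SVP, with the harmonic frequencies from there; all barriers here come from one level, B3LYP-D3(BJ)/def2-SVP, in the gas phase; the zero of both barriers is the reactant at its lowest located minimum; at 1.0 kcal/mol or less a gap counts as too close to call; a free energy here means 298.15 K and an ideal gas at 1 atm for every molecule.

The 3-pyridyl member's barrier stands at 25.1 kcal/mol and the propyl member's at 23.6 kcal/mol in electronic energy; the propyl member's is the lower by 1.5 kcal/mol.

For the 3-pyridyl member the barrier in free energy is 23.0 kcal/mol, for the propyl member it is 22.3 kcal/mol: 0.7 kcal/mol apart, and so too close to call.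

With the change of the kind of energy the 3-pyridyl member's barrier moves by -2.1 kcal/mol and the propyl member's by -1.3 kcal/mol; taken as the propyl member's barrier less the 3-pyridyl member's, the gap is -1.5 kcal/mol in electronic energy and -0.7 kcal/mol in free energy, a move of 0.8 kcal/mol.

With 188 pairs of 146 reactions of this class counted, the median size of a barrier's move is 1.9 kcal/mol, that of a gap's move 0.3 kcal/mol; 0.7 kcal/mol or less is the move of eight gaps in ten; of the 106 pairs whose gap is called in electronic energy, the order in free energy is the same in 91, the reverse in none and too close to call in 15; this pair is among those counted.

Turning to a further pair of the class, the gap in free energy is estimated as the gap in electronic energy, plus or minus 0.7 kcal/mol in eight cases of ten; a single barrier is another matter: its median move, 1.9 kcal/mol, is at least twice the gap's, 0.3 kcal/mol; these numbers leave aside how near the harmonic treatment comes to the truth.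

The gap of this pair moves by 0.8 kcal/mol, which lies beyond the 0.7 kcal/mol that covers eight cases of ten; the propyl member has the lower barrier in electronic energy; in free energy the two are too close to call.

How often such an estimate holds was counted on some computed cases of the class; for further cases it may hold less often.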